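`COC(=O)[CH:7]=[N+:6]=[N-:5].C[C:3]#[CH:1]>>COC(=O)[C@H:7]1[N:6]=[N:5][C:3](C)=[CH:1]1`

`CC[CH:7]=[N+:6]=[N-:5].C[C:3]#[CH:1]>>CC[C@H:7]1[N:6]=[N:5][C:3](C)=[CH:1]1`

The pair shown is made of two reactions of a single class: each time, from left to right as drawn, a 1,3-dipolar cycloaddition of a diazo compound to an alkyne.

In both reactions the alkyne on the left-hand side is propyne, in which C1 and C3 are joined by a triple bond and C3 bears the methyl group. The other molecule on the left-hand side of each reaction is a diazo compound with the open chain C7, N6, N5: C7 is double-bonded to N6, which carries a positive formal charge, and N6 is double-bonded to N5, which carries a negative formal charge. The right-hand side of each reaction is one neutral molecule, a five-membered ring made of C7, N6, N5, C3 and C1. This ring has two new bonds, C7-C1 and N5-C3. No pair of atoms bonded on the left-hand side is parted on the right-hand side, but C7-N6 drops to a single bond, C1-C3 drops to a double bond, and the formal charges on N6 and N5 are gone. The methoxycarbonyl member has a methoxycarbonyl group where the ethyl member has an ethyl group. On each side this group sits directly on C7, an atom whose bonds change: the end of the open chain on the left-hand side, a ring atom on the right-hand side.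

Reactants and products keep the structures optimised at B3LYP-D3(BJ)/def2-SVP, at whichever level their energy is computed; the reaction energies compared are electronic ones, for the gas phase; right-hand side less left-hand side, taken between the separate, relaxed molecules of the two sides: that is either member's reaction energy; a difference of 1.0 kcal/mol or less is too close to call; above that, the lower reaction energy is the more negative or less positive one.

At B3LYP-D3(BJ)/def2-SVP the reaction energy of the methoxycarbonyl member is -45.2 kcal/mol and that of the ethyl member -56.3 kcal/mol; the ethyl member's reaction energy is the lower of the two, by 11.1 kcal/mol.

For the reaction energy at ωB97M-V/def2-TZVP the calculation returns -47.9 kcal/mol for the methoxycarbonyl member and -58.9 kcal/mol for the ethyl member; the difference comes to 11.0 kcal/mol, and the lower value belongs to the ethyl member.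

Subtracting the methoxycarbonyl member's reaction energy from the ethyl member's gives the energy of a formal exchange: the ethyl member's reaction forwards, the methoxycarbonyl member's backwards.

From B3LYP-D3(BJ)/def2-SVP to ωB97M-V/def2-TZVP, -2.7 kcal/mol is the shift of the methoxycarbonyl member's reaction energy and -2.6 kcal/mol that of the ethyl member's: the difference goes from -11.1 kcal/mol to -11.0 kcal/mol, a change of 0.1 kcal/mol.

The count for this class covers 566 pairs built from 491 reactions: a pair's difference changes by a median of 0.5 kcal/mol, against 2.5 kcal/mol for a reaction energy alone, both as sizes; in eight pairs out of ten the change is 1.4 kcal/mol or less; of 448 pairs with a lower member at B3LYP-D3(BJ)/def2-SVP, that member is still the lower at ωB97M-V/def2-TZVP in 405, the other one in 11, and the call is too close in 32; this pair is one of the pairs counted for the class.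

If a further pair from the class is to be judged, no correction is applied: the difference at B3LYP-D3(BJ)/def2-SVP is taken over at ωB97M-V/def2-TZVP, and eight times out of ten that misses by 1.4 kcal/mol or less; the lower member stays the lower in 405 of 448 pairs that can be ranked; single reaction energies are shifted at least twice as much, 2.5 kcal/mol against 0.5 kcal/mol in the median; the accuracy of either level is not what these counts test.

Carried over unchanged, this pair's difference would be off by 0.1 kcal/mol, within the 1.4 kcal/mol allowed; and the ethyl member keeps the lower reaction energy from B3LYP-D3(BJ)/def2-SVP to ωB97M-V/def2-TZVP.

How often such an estimate holds was counted on some computed cases of the class; for further cases it may hold less often.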